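In `CO[CH:3]=[CH2:1]` a methoxy group sits on C3, and C1 is the bare methylene end of the double bond. In `C[NH:4][C:8](C)(C)[NH2:7]` the carbon C8 carries two methyl groups and two nitrogens: N4, which bears a methyl group of its own, and N7, a primary amino nitrogen that holds H7 among its hydrogens. The step as drawn is `CO[CH:3]=[CH2:1].C[NH:4][C:8](C)(C)[NH2:7]>>C[C:8](C)=[NH:7].CO[CH:3]([CH3:1])[NH:4]C`. Comparing the two sides, H7-C1 and N4-C3 form, N7-H7 and C8-N4 break, C8-N7 rises to a double bond and C3-C1 drops to a single bond. The six atoms N7, H7, C1, C3, N4 and C8 close into a ring at the transition state.

From these structures one would expect a single closed transfer with no intermediate in between. The forecaster judged that all the bond changes would pass through one saddle in one stage. The forecaster reasoned that the methoxy group would make C1 the nucleophilic terminus and that the acidic H7 would be drawn to C1 first. It reasoned that the positive charge developing at C3 would then pull N4 in. Only then should C8 let go of N4, so the hydrogen transfer should run ahead of the cleavage of C8-N4. The forecaster argued that an amine hydrogen reaching carbon would suffer from poor orbital alignment, and it guessed a value for the barrier from that. The transition state was expected to be central.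

The path can now be followed from the reactant end. Barriers are counted from the complex of the two partners; unless something else is named they are given in electronic energy, in the gas phase, at B3LYP-D3(BJ)/def2-SVP. The bond orders are of Wiberg's kind, in the IAO basis and the charges are IAO charges. The first place to look is the gap between N4 and C3, and the position of H7 between N7 and C1. 1% into the stretch of the path in which the bonds change, the electronic energy at B3LYP-D3(BJ)/def2-SVP in the gas phase stands at 23.4 kcal/mol above the complex of the two partners; H7-C1 is 2.18 Å long (bond order 0.03), N4-C3 is 2.17 Å long (0.15), N7-H7 is 1.02 Å long (0.88), C8-N4 is 1.49 Å long (0.93).

Where does the transition state lie? The transition state lies at 50% of the stretch of the path in which the bonds change. What do the same four bonds look like at that place? 50% into the stretch of the path in which the bonds change, the electronic energy at B3LYP-D3(BJ)/def2-SVP in the gas phase stands at 45.4 kcal/mol above the complex of the two partners; H7-C1 is 1.71 Å long (bond order 0.28), N4-C3 is 1.57 Å long (0.83), N7-H7 is 1.13 Å long (0.63), C8-N4 is 1.72 Å long (0.67). Comparing the bonds with one another at this geometry, at the transition state, N4-C3 is further along than H7-C1, and at the transition state, C8-N4 and H7-C1 are about equally far along. The blind forecast that the transition state would be central holds: judged by how far the bond changes have come, the transition state is central.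

How high is this saddle point? The climb comes out as a 45.4 kcal/mol barrier in electronic energy above the complex of the two partners at B3LYP-D3(BJ)/def2-SVP in the gas phase. Beside it stands a 47.5 kcal/mol barrier in electronic energy above the complex of the two partners at ωB97M-V/def2-TZVP//B3LYP-D3(BJ)/def2-SVP in the gas phase. The blind forecast of 38.0 kcal/mol for the barrier in electronic energy above the complex of the two partners at B3LYP-D3(BJ)/def2-SVP in the gas phase was 7.4 kcal/mol too low.

Do the bonds change together or one after the other? Along the path N4-C3 changes before H7-C1. The forecaster's guess that H7 would be drawn to C1 before N4 was pulled in to C3 does not hold. Along the path N7-H7 lags behind N4-C3, and along the path C8-N4 lags behind N4-C3. The two bonds to H7 form a pair of their own: along the path N7-H7 and H7-C1 change together. The blind forecast that H7-C1 would change before C8-N4 along the path stays open: the calculation does not settle it. On the form of the path as a whole, the forecast that the path would run in one stage holds: along the path the bonds change in one stage.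

The last place to look lies on the far side of the saddle point. There the lengths of N7-H7 and C8-N4 are the ones to watch, along with the bond orders of the two new bonds. 99% into the stretch of the path in which the bonds change, the electronic energy at B3LYP-D3(BJ)/def2-SVP in the gas phase stands at 3.2 kcal/mol above the complex of the two partners; H7-C1 is 1.10 Å long (bond order 0.91), N4-C3 is 1.45 Å long (1.00), N7-H7 is 2.06 Å long (0.04), C8-N4 is 2.28 Å long (0.11). The point at 99% of that stretch is not the path's end: its energy stands 13.8 kcal/mol above the minimum at the product end of the path. The step has a -10.6 kcal/mol reaction energy in electronic energy between the minima at the two ends of the path at B3LYP-D3(BJ)/def2-SVP in the gas phase.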